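Question: which bonds differ between the two sides of this step, and between which named atoms? The alkyne `Clc1ccccc1C[C:1]#[CH:9]` ends in C9, which bears a hydrogen, while its inner carbon C1 bears a methylene group linked to a benzene ring with chlorine on the adjacent ring carbon. The second molecule, `C[S:3][OH:8]`, has a methyl group on S3, and its oxygen O8 bears the hydrogen H8. The product side holds the single molecule `C[S@:3](/[CH:9]=[CH:1]/Cc1ccccc1Cl)=[O:8]`.

As drawn, from left to right, this step is a syn addition of a sulfenic acid to an alkyne over five centres, giving the vinyl sulfoxide.

Two bonds are new on the product side: C9-S3 joins the terminal alkyne carbon to sulfur, and C1-H8 places the acid's hydrogen on the inner alkyne carbon, the one bearing the methylene group. One bond is gone: O8-H8. C1-C9, a triple bond in the alkyne, is a double bond in the product. The link between sulfur and oxygen is drawn single on the reactant side and double on the product side. The new alkene is drawn with S3 and H8 on the same side of C1-C9. S3 is a stereocentre as drawn. Neither side carries a formal charge.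

The level is B3LYP-D3(BJ)/def2-SVP in the gas phase, for geometries and harmonic frequencies too; both reaction energies are taken between the separate, relaxed molecules of the two sides, the reactant side's energy being taken off the product side's; throughout this class two molecules become one; each species counts as an ideal gas at 1 atm, 298.15 K. In electronic energy the reaction energy is -26.2 kcal/mol, in free energy -11.2 kcal/mol: this step's correction comes to +15.0 kcal/mol. By itself the entropy term is +12.8 kcal/mol: of two molecules' translation and rotation only one molecule's is left in the product; zero-point energy and thermal enthalpy make up the other +2.2 kcal/mol of the correction. Leaving the class aside and counting all 22,021 computed steps in which two molecules become one, none larger than 28 non-hydrogen atoms, the correction has a median of +18.1 kcal/mol, and four in five lie between +16.1 kcal/mol and +19.7 kcal/mol; for a similar step of a class not counted here: add 18.1 kcal/mol to its electronic reaction energy; margin 2.0 kcal/mol. That count is mostly of cycloadditions, though, and a whole class of any kind can lie outside its margin, often at about 15 kcal/mol. In this class by itself 289 steps are counted: a median correction of +15.2 kcal/mol, with four in five from +14.0 kcal/mol to +16.5 kcal/mol; this step's own correction lies inside that range. With the class known, add 15.2 kcal/mol to a further step's electronic reaction energy to get the one in free energy, with a margin of 1.3 kcal/mol, as far as that range reaches from the median; such a margin covers the correction alone and says nothing of how accurate either reaction energy is. For this step the count of molecules alone leads to -8.1 kcal/mol, the calculation to -11.2 kcal/mol: a gap of 3.1 kcal/mol, outside the count's margin of 2.0 kcal/mol. The class's rule yields -26.2 kcal/mol plus 15.2 kcal/mol, that is -11.0 kcal/mol, and leaves 0.2 kcal/mol to the computed -11.2 kcal/mol: inside the class's margin of 1.3 kcal/mol; of the two the class's rule lands nearer.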